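The bonds to be made and broken carry the atom labels of the reaction `C[Si:1](C)(C)[CH2:6][C:3](C1OCCO1)=[O:8]>>C[Si:1](C)(C)[O:8][C:3](C1OCCO1)=[CH2:6]`. The step drawn here, read from left to right, is a 1,3-shift of a silyl group from carbon to oxygen. Between the two structures, Si1-O8 forms and Si1-C6 breaks. C6-C3 rises to a double bond, and C3-O8 drops to a single bond.

The reactant `C[Si:1](C)(C)[CH2:6][C:3](=[O:8])C1OCCO1` is a ketone, with C3 as its carbonyl carbon and O8 as its carbonyl oxygen. O8 has C3 as its one neighbour. C3 is bonded to O8, to the methylene carbon C6 and to a carbon of a ring. C6 bears two hydrogens and stands between C3 and Si1. Si1 is the silicon of a trimethylsilyl group: it bears three methyl groups, and C6 is its fourth neighbour.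

The substituent on the carbonyl carbon is a dioxolane, a five-membered ring of three carbons and two oxygens. The ring carbon joined to the carbonyl carbon lies between the two ring oxygens and bears one hydrogen. The two remaining ring carbons are methylene groups, bonded to each other. None of the ring's bonds stands among those that change. Neither structure carries a formal charge, and reactant and product are isomers.

The product `[CH2:6]=[C:3]([O:8][Si:1](C)(C)C)C1OCCO1` is a silyl enol ether. O8 now links Si1 to C3, C3 bears the ring and C6 is a terminal methylene end.

Barriers from the reactant at its lowest located minimum, in electronic energy, in the gas phase, on geometries optimised at B3LYP-D3(BJ)/def2-SVP. The barrier of this step: 37.2 kcal/mol at B3LYP-D3(BJ)/def2-SVP; 33.0 kcal/mol at ωB97M-V/def2-TZVP; the move, -4.2 kcal/mol. Eight of ten of the 118 steps of its class computed alike show a move between -4.1 kcal/mol and -2.7 kcal/mol, with a median of -3.5 kcal/mol: this step lies under the lower end of that span. The barrier at B3LYP-D3(BJ)/def2-SVP with the class's median added came within 0.8 kcal/mol of the barrier at ωB97M-V/def2-TZVP in eight of ten or more of these steps: allow for as much on a next step of the class. This step's own sum, 33.7 kcal/mol, misses its barrier at ωB97M-V/def2-TZVP by 0.7 kcal/mol: within the allowance; that allowance is the span's longer side: a step can lie beyond the nearer end of the span and within the allowance; without the median added the miss is 4.2 kcal/mol; this step is itself among the 118 steps counted.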